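I start with the drawings. One partner is `[CH2:2]=[N:4][C:1](=[CH2:8])OC` in the methoxy member and `[CH2:2]=[N:4][C:1](=[CH2:8])C(C)C` in the isopropyl member. The other partner is the aldehyde `C[CH:7]=O` in both. The group that varies sits on C1. C1 is bonded to N4 and to the methylene carbon C8. N4 carries a double bond to the methylene carbon C2. The aldehyde carbon C7 carries H7.

Now the bonds. C8-H7 forms. C2-C7 forms. C7-H7 breaks. C2-N4 drops to a single bond, C8-C1 drops to a single bond, and C1-N4 rises to a double bond. I count two bonds forming and one breaking. At the transition state the reacting atoms form a ring of six atoms. The varied group stands directly on a reacting atom.

What should that group do to the barrier? The forecaster pictured positive character building on C1 in the transition state. The forecaster reasoned that an isopropyl group would support that charge only weakly. The forecaster expected the methoxy oxygen to push its lone pair toward C8. That oxygen should also stabilise the cationic character on C1. The forecaster concluded that the methoxy member would have the lower barrier. The forecaster judged that a conjugative effect on the reacting carbon would separate the two members by a definite gap.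

Unless something else is named, an energy here is an electronic energy at ωB97M-V/def2-TZVP on geometries from B3LYP-D3(BJ)/def2-SVP in the gas phase, and a barrier is counted from the complex of the two partners. The blind forecast that the methoxy member would have the lower barrier holds: the barrier in electronic energy above the complex of the two partners at ωB97M-V/def2-TZVP//B3LYP-D3(BJ)/def2-SVP in the gas phase for the methoxy member, 34.7 kcal/mol, is lower than that for the isopropyl member, 41.0 kcal/mol. As for the size of the gap, the blind forecast of 3.0 kcal/mol for the gap by which the methoxy member would lie below the other, both barriers taken in electronic energy above the complex of the two partners at ωB97M-V/def2-TZVP//B3LYP-D3(BJ)/def2-SVP in the gas phase, came out 3.3 kcal/mol too small.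

Now the change itself, read from one member to the other. In the calculation, the barrier in electronic energy above the complex of the two partners at ωB97M-V/def2-TZVP//B3LYP-D3(BJ)/def2-SVP in the gas phase of the methoxy member lies 6.3 kcal/mol below that of the isopropyl member.

Next I look at each transition state. By bond order is meant the Wiberg bond order in the IAO basis, at B3LYP-D3(BJ)/def2-SVP. C8 is bonded to C1, the atom with the group. The bond I ask about now is C8-H7. C8-H7 at the transition state of the isopropyl member, 1.47 Å, is shorter than that bond at the transition state of the methoxy member, 1.51 Å.

Then comes C2-C7, the new carbon-carbon bond. The optimised structures have a C2-C7 distance of 2.18 Å at the transition state of the isopropyl member and a C2-C7 distance of 2.21 Å at the transition state of the methoxy member.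

Then C7-H7, the breaking bond, and the progress of all three bonds. The two members are about the same in the C7-H7 distance, the share of its change in bond order that C8-H7 has made, the share of its change in bond order that C2-C7 has made and the share of its change in bond order that C7-H7 has made, all at the transition state.

Inside each member I compare the bonds with one another. At the transition state of the isopropyl member, C8-H7 and C2-C7 are about equally far along, and at the transition state of the isopropyl member, C7-H7 and C8-H7 are about equally far along. C8-H7 and C2-C7 are about equally far along at the transition state of the methoxy member, and at the transition state of the methoxy member, C7-H7 and C8-H7 are about equally far along.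

Now the position on the path. The transition state is early in both members.

Where does the step end? The reaction energy in electronic energy between the minima at the two ends of the path at ωB97M-V/def2-TZVP//B3LYP-D3(BJ)/def2-SVP in the gas phase for the methoxy member, -40.0 kcal/mol, is lower than that for the isopropyl member, -28.5 kcal/mol.

Two barriers remain to read. The calculation gives a barrier of 34.3 kcal/mol in electronic energy above the complex of the two partners at B3LYP-D3(BJ)/def2-SVP in the gas phase for the isopropyl member. Beside it stands a barrier of 28.2 kcal/mol in electronic energy above the complex of the two partners at B3LYP-D3(BJ)/def2-SVP in the gas phase for the methoxy member.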